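`N[CH:2](C[CH:8]=[O:1])[CH:9](O)[OH:7]`

On the drawing, C2 carries an amino group, its neighbour C9 carries two hydroxyl groups, one of them O7-H7, and one methylene group away from C2 stands the aldehyde carbon C8 with its double bond to O1: `N[CH:2](C[CH:8]=[O:1])[CH:9](O)[OH:7]>>O[CH:9]=[O:7].N[CH:2]1C[CH:8]1[OH:1]`. A carbon-carbon bond forms, a hydrogen-oxygen bond forms, a carbon-carbon bond breaks, a hydrogen-oxygen bond breaks, a carbon-oxygen single bond becomes a double bond and a carbon-oxygen double bond becomes a single bond: this pattern the step shares with the other members of its class, steps that start from one molecule, all from two public data sets, all recomputed alike. For the class it counts which bonds change and which of them share an atom, nothing else in the molecule; no member has more than 10 non-hydrogen atoms. These groups sit on an open chain of four carbons, with C8 at one end and C9 at the other, and each of C2, C8 and C9 also bears one hydrogen. The bond C9-C2 breaks, and C9 leaves the chain as a one-carbon fragment. C2-C8 forms, joining the carbon with the amino group to the aldehyde carbon. O7-H7 breaks and O1-H7 forms, carrying H7 from one oxygen to the other. C9-O7 rises to a double bond, and C8-O1 drops to a single bond. At the saddle point the reacting atoms form a ring of six atoms: C2, C8, O1, H7, O7 and C9. The products are formic acid, made up of C9 with its two oxygens, and a cyclopropane: the new C2-C8 bond closes a ring of three carbons with the methylene carbon, C2 bearing the amino group and C8 the hydroxyl group O1-H7. Counted from the minimum at the reactant end of the path: electronic energies, gas phase, geometries from B3LYP-D3(BJ)/def2-SVP throughout. The barrier of this step: 51.6 kcal/mol at B3LYP-D3(BJ)/def2-SVP; 56.7 kcal/mol at ωB97M-V/def2-TZVP; the move, +5.1 kcal/mol. Eight of ten of the 178 steps of its class computed alike show a move between +1.9 kcal/mol and +7.0 kcal/mol, with a median of +4.3 kcal/mol: this step lies inside that span. Take the barrier at B3LYP-D3(BJ)/def2-SVP of a next step computed alike and add the median of its class; the barrier at ωB97M-V/def2-TZVP should lie within 2.7 kcal/mol of that: in the class itself that held for eight of ten or more of the steps. With nothing added this step's barriers at B3LYP-D3(BJ)/def2-SVP and at ωB97M-V/def2-TZVP lie 5.1 kcal/mol apart; the sum with the median, 55.9 kcal/mol, is 0.8 kcal/mol off, within the allowance. This step is itself among the 178 steps counted.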